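A: `C[CH:1]=[O:4].C/[CH:8]=[CH:5]\N>>C[C@@H:1]1[O:4][C@@H:5](N)[C@H:8]1C` is the first reaction and `[H]/N=C/[C:10]12O[C:11]1(C)[CH:2]=[CH:6]2>>[H]/N=C/[c:10]1o[c:11](C)[cH:2][cH:6]1` is the second reaction.
B: Carried from electronic energy all the way to free energy, do the two barriers keep their order and their distance from each other?
A: Let us leave the question open and read the drawings. Start with the first reaction. One molecule is `C[CH:1]=[O:4]`, acetaldehyde. Its carbonyl carbon C1 bears a methyl group and a hydrogen and is double-bonded to O4. The other molecule is `C/[CH:8]=[CH:5]\N`, an enamine. C5 bears the amino group, C8 bears a methyl group, and the two groups stand on the same side of the double bond between C5 and C8.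
B: Which atoms of the two molecules meet?
A: C1-C8 forms, a carbon-carbon bond from the carbonyl carbon to the methyl-bearing alkene carbon. O4-C5 forms, a carbon-oxygen bond from the carbonyl oxygen to the amino-bearing carbon. C5-C8 drops to a single bond. C1-O4 drops to a single bond.
B: So two double bonds are given up and two new single bonds tie the molecules to each other. What shape does the saddle point have?
A: At the saddle point the reacting atoms form a ring of four atoms. The product is `C[C@@H:1]1[O:4][C@@H:5](N)[C@H:8]1C`. It is an oxetane, a four-membered ring of three carbons and one oxygen. C1 still has its methyl group, C8 has its own, and C5 has the amino group. C5 is now attached to an oxygen and to a nitrogen. New at the end are the ring itself and three stereocentres, C1, C5 and C8.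
B: Now the second reaction. What goes in?
A: A single molecule, `[H]/N=C/[C:10]12O[C:11]1(C)[CH:2]=[CH:6]2`. It has two fused rings, a three-membered one that holds the oxygen and a four-membered one that holds a carbon-carbon double bond. C10 and C11 are the two atoms common to both rings, and they are bonded to each other. C10 bears an imine group, a carbon with one hydrogen that is double-bonded to a nitrogen with one hydrogen. C11 bears a methyl group. C6 is attached to C10, C2 is attached to C11, and C2 and C6 share the double bond.
B: And what changes there?
A: C10-C11 breaks, the bond that both rings share. C10-C6 gains double-bond character. C11-C2 gains double-bond character. C2-C6 loses double-bond character. The oxygen stays attached to C10 and to C11.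
B: Then the two small rings merge into one.
A: Yes. The product is `[H]/N=C/[c:10]1o[c:11](C)[cH:2][cH:6]1`, a furan. Its ring has five members, four carbons and the oxygen. The imine group and the methyl group stand on the two carbons next to the oxygen, untouched.
B: Where are the two reactions alike, read off the drawings?
A: Each has four labelled atoms, each has an oxygen in a small ring on one side of the arrow, each carries a nitrogen group on or next to a reacting carbon, and each has methyl groups that look on.
B: And where do they part?
A: In the first reaction two bonds form and none breaks; in the second reaction one bond breaks and none forms. One builds a four-membered ring, the other opens a bicycle to a five-membered ring. One has an amine and a carbonyl group, the other an imine. There is a good deal else that differs. Counting the molecules that go in and the hydrogens at the reacting atoms, two molecules go into the first reaction, one into the second reaction; in neither is a hydrogen among the atoms whose bonds form or break.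
B: Then the energies need their convention.
A: The level is ωB97M-V/def2-TZVP on geometries from B3LYP-D3(BJ)/def2-SVP in the gas phase throughout; the first reaction's barriers are counted from the separated molecules, the second's from the minimum at the reactant end of the path. Zero-point and thermal terms come from a frequency calculation at B3LYP-D3(BJ)/def2-SVP, at 298.15 K.
A: The barrier of the first reaction, kind by kind, in kcal/mol: 32.6 (electronic energy), 34.5 (with zero-point energy), 33.4 (enthalpy), 47.1 (free energy, harmonic, 1 atm), 45.3 (free energy, low modes after Grimme, 1 M).
A: The second reaction's barrier in kcal/mol: electronic energy 33.8; with zero-point energy 31.7; enthalpy 31.9; free energy (harmonic, 1 atm) 30.8; free energy (low modes after Grimme, 1 M) 31.3.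
B: From 1 atm to 1 M: the first reaction's free-energy barrier, in which two molecules become one saddle point, falls by 1.9 kcal/mol at 298.15 K (RT ln 24.46); the second reaction's, in which one species goes in, stays as it is. Apart from the standard state, the last step moves the first reaction's barrier by +0.1 and the second's by +0.5 kcal/mol: the low modes' treatment after Grimme.
A: For the ring closure from two molecules and the ring opening of one, from enthalpy to free energy (harmonic, 1 atm) the first reaction's barrier shifts by +13.7 and the second reaction's by -1.1 kcal/mol; 14.8 kcal/mol lies between the two steps, and the higher one is the first reaction's.
B: Acetaldehyde and the enamine become one structure where C1-C8 and O4-C5 form. Of the first reaction's step of +13.7 kcal/mol from enthalpy to free energy (harmonic, 1 atm), translation gives +10.6, rotation +5.4, the vibrations -2.3 kcal/mol.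
A: The bicycle stays one molecule while C10-C11 breaks. The second reaction's step from enthalpy to free energy (harmonic, 1 atm), -1.1 kcal/mol, by its parts: 0.0 from translation, 0.0 from rotation, -1.1 kcal/mol from vibrations.
B: Setting the two molecules that join beside the one molecule that opens, of the two steps from enthalpy to free energy, the motion of whole molecules (translation and rotation) gives +16.0 in the first reaction and 0.0 kcal/mol in the second reaction: in the first reaction the vibrations give back a part of what the lost motion costs.
A: With acetaldehyde and the enamine on one side and the bicycle on the other, as in 100 of 100 pairs of this kind, the reaction from two molecules has the higher step from enthalpy to free energy.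
A: Where two molecules must meet, the saddle point has less freedom of motion than the separate molecules; the entropy lost, times the temperature, adds to the free-energy barrier.
B: For the closure to the oxetane and the opening to the furan in turn, the largest single step in size is the step from enthalpy to free energy (harmonic, 1 atm) in the first reaction, +13.7 kcal/mol, and the step from electronic energy to electronic energy with zero-point energy in the second, -2.1 kcal/mol.
A: Between the closure to the oxetane and the opening to the furan, the second reaction's barrier is the higher by 1.2 kcal/mol in electronic energy and the lower by 14.0 kcal/mol in free energy (low modes after Grimme, 1 M): the two have changed places.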